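Which ring carbon does the allyl group reach in this ether, and how high is the barrier on each path?

Start with the drawing, `COC(=O)Oc1c[cH:4][cH:7][cH:5][c:11]1[O:10][CH2:3][CH:9]=[CH2:6]`. The allyl group hangs on O10 through its methylene C3, then comes C9, then the terminal methylene C6. O10 sits on the ring carbon C11. One ring neighbour of C11, C5, carries a hydrogen. The other neighbour carries the carbonate group through an oxygen. It has no label in that drawing, but the same molecule labelled for the other site, `COC(=O)O[c:2]1[c:11]([O:10][CH2:3][CH:9]=[CH2:6])[cH:5][cH:7][cH:4][cH:8]1`, calls it C2.

So two sites are open to C6. The first fork is drawn as `COC(=O)Oc1c[cH:4][cH:7][cH:5][c:11]1[O:10][CH2:3][CH:9]=[CH2:6]>>COC(=O)OC1=C[CH:4]=[CH:7][C@H:5]([CH2:6][CH:9]=[CH2:3])[C:11]1=[O:10]`. Here C5-C6 forms and O10-C3 breaks, while C11-O10 rises to a double bond. C5 keeps its hydrogen, and the carbonate stays on a ring double bond. The other fork is drawn as `COC(=O)O[c:2]1[c:11]([O:10][CH2:3][CH:9]=[CH2:6])[cH:5][cH:7][cH:4][cH:8]1>>COC(=O)O[C@@:2]1([CH2:6][CH:9]=[CH2:3])[C:11](=[O:10])[CH:5]=[CH:7][CH:4]=[CH:8]1`. Here C2-C6 forms and O10-C3 breaks, while C11-O10 again rises to a double bond, and C2 ends up bearing the carbonate oxygen, the allyl chain and its ring neighbours C11 and C8. At either site C3-C9 rises to a double bond and C9-C6 drops to a single bond. Each site has two paths: a chair transition state on path 1 and path 3, a boat on path 2 and path 4.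

The forecaster reasoned that a chair should lie below a boat within each pair, since the boat would push C9 over the ring. That would put path 1 below path 2 and path 3 below path 4. It argued that attack at C5 should be preferred, because C2 would have to carry both the carbonate group and the new allyl chain. The forecaster expected that the penalty for the site would be somewhat smaller than the penalty for the boat. The chair toward C2 should then lie below the boat toward C5, and the boat toward C2 should be the highest of all.

Unless the sentence names something else, read every energy as electronic energy at ωB97M-V/def2-TZVP on geometries from B3LYP-D3(BJ)/def2-SVP in the gas phase and every barrier as measured from the reactant at its lowest located minimum. The blind forecast that the barriers would rise in the order path 1, path 3, path 2 and path 4 holds as far as the calculation tells them apart: in rising order of the barrier in electronic energy above the reactant at its lowest located minimum at ωB97M-V/def2-TZVP//B3LYP-D3(BJ)/def2-SVP in the gas phase: path 1, 38.8 kcal/mol; path 3, 42.2 kcal/mol, and path 2, 43.0 kcal/mol, about the same; path 4, 45.1 kcal/mol.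

Now follow each path to its saddle point, keeping to the two bonds drawn as changing. Bond orders are Wiberg bond orders in the IAO basis, at B3LYP-D3(BJ)/def2-SVP. Path 1, the chair at C5, shows lengths of 2.25 Å for C5-C6 and 2.17 Å for O10-C3 at the transition state of path 1. C5-C6 stands at 37% of its change in bond order, and O10-C3 stands at 71% of its change in bond order. Path 2, the boat at C5, shows lengths of 2.28 Å for C5-C6 and 2.25 Å for O10-C3 at the transition state of path 2. C5-C6 stands at 36% of its change in bond order, and O10-C3 stands at 76% of its change in bond order. Path 3, the chair at C2, shows lengths of 2.24 Å for C2-C6 and 2.30 Å for O10-C3 at the transition state of path 3. C2-C6 stands at 37% of its change in bond order, and O10-C3 stands at 78% of its change in bond order. Path 4, the boat at C2, shows lengths of 2.28 Å for C2-C6 and 2.45 Å for O10-C3 at the transition state of path 4. C2-C6 stands at 35% of its change in bond order, and O10-C3 stands at 84% of its change in bond order.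

Which of the two bonds has travelled the greater share of its change? At the transition state of path 1, O10-C3 is further along than C5-C6, and O10-C3 is further along than C5-C6 at the transition state of path 2. At the transition state of path 3, O10-C3 is further along than C2-C6, and at the transition state of path 4, O10-C3 is further along than C2-C6. And where does the saddle point sit along each path? The transition state is central in all four paths.

Now the two chairs side by side. Path 1 is favoured over path 3, of the paths computed, and the barrier in electronic energy above the reactant at its lowest located minimum at ωB97M-V/def2-TZVP//B3LYP-D3(BJ)/def2-SVP in the gas phase of path 1 lies 3.4 kcal/mol below that of path 3. For the pair at the same site, the barrier in electronic energy above the reactant at its lowest located minimum at ωB97M-V/def2-TZVP//B3LYP-D3(BJ)/def2-SVP in the gas phase of path 1 lies 4.2 kcal/mol below that of path 2.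

Where do the products lie? In rising order of the reaction energy in electronic energy between the reactant and the product, each at its lowest located minimum at ωB97M-V/def2-TZVP//B3LYP-D3(BJ)/def2-SVP in the gas phase: path 1, 8.6 kcal/mol, and path 2, 8.6 kcal/mol, and path 3, 8.9 kcal/mol, and path 4, 8.9 kcal/mol, about the same.

Last, set the four saddle points next to each other on the breaking bond. In rising order of the length of O10-C3 at the transition state: path 1, 2.17 Å; path 2, 2.25 Å; path 3, 2.30 Å; path 4, 2.45 Å. And does the O10-C3 distance at the transition state go along with the barrier?

Among the four paths, in every pair that differs in both, the lower barrier in electronic energy above the reactant at its lowest located minimum at ωB97M-V/def2-TZVP//B3LYP-D3(BJ)/def2-SVP in the gas phase goes with the shorter O10-C3 distance at the transition state.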